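In `CC[N+:3](=[CH2:5])[O-:1].COC(=O)[C:6]#[N:7]>>CC[N:3]1[CH2:5][N:7]=[C:6](C(=O)OC)[O:1]1`, the bonds to be made are C5-N7 and O1-C6. As drawn, from left to right, this step is a 1,3-dipolar cycloaddition of a nitrone to a nitrile. Neither partner loses a bond outright: the drawing shows two new bonds and two multiple bonds reduced by one order each.

The nitrone `[CH2:5]=[N+:3]([O-:1])CC` is a neutral molecule that carries two formal charges, a positive one on N3 and a negative one on O1. N3 bears an ethyl group and is joined to O1 by a single bond and to the methylene carbon C5 by a double bond. The nitrile `COC(=O)[C:6]#[N:7]` has a triple bond between C6 and the terminal atom N7, and C6 bears a methyl ester group through its carbonyl carbon.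

The product `CC[N:3]1[CH2:5][N:7]=[C:6](C(=O)OC)[O:1]1` is a five-membered ring that runs O1, N3, C5, N7, C6 and back to O1. It carries no formal charges. C5-N3 drops to a single bond, and N7-C6 drops to a double bond, which is the one double bond within the ring. C5 stands between two nitrogen atoms, while C6 holds O1, N7 and the ester group.

One set of geometries, optimised at B3LYP-D3(BJ)/def2-SVP, serves both levels; all energies are electronic energies in the gas phase; reaction energies are differences between the separate, relaxed molecules of the two sides. This step's reaction energy is -24.3 kcal/mol at B3LYP/def2-SVP and -28.9 kcal/mol at B3LYP-D3(BJ)/def2-SVP; the shift is -4.6 kcal/mol. Over 67 counted steps of this class, shifts run from -6.9 kcal/mol to -4.8 kcal/mol in eight cases of ten, with a median of -5.8 kcal/mol; among those counted, this step lies over that span. With a further step of this class in hand, take 5.8 kcal/mol off its reaction energy at B3LYP/def2-SVP to estimate the one at B3LYP-D3(BJ)/def2-SVP, usually to within 1.1 kcal/mol (how far that span reaches from its median); the margin tells how well the one level can stand in for the other in this class, not how accurate either is. Applied to this step, the rule turns -24.3 kcal/mol into -30.1 kcal/mol (less 5.8 kcal/mol); the value computed at B3LYP-D3(BJ)/def2-SVP is -28.9 kcal/mol, a gap of 1.2 kcal/mol, outside the margin.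

How often such an estimate holds was counted on some computed cases of the class; for further cases it may hold less often.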